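Notes to self, groups at the reacting atoms: in `C[C:9](C)=[CH2:6]`, an alkene, C9 carries two methyl groups and its double-bond partner C6 is a bare methylene end; in `C=[CH:1][N:4](C)C`, an enamine, N4 carries two methyl groups and sits on C1, a vinyl carbon with one hydrogen and a double bond to an unlabelled methylene end. The step as drawn: `C[C:9](C)=[CH2:6].C=[CH:1][N:4](C)C>>C=[CH:1][C:9](C)(C)[CH2:6][N:4](C)C`. A carbon-carbon bond forms, a carbon-nitrogen bond forms, a carbon-nitrogen bond breaks and a carbon-carbon double bond becomes a single bond: this step and the other members of its class, steps that start from two molecules, taken from a public data set and computed anew, share this pattern of bonds. The class takes in which changing bonds share an atom and leaves out all else in a structure; in size the members go up to 10 non-hydrogen atoms.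

Two molecules become one here. Each end of the alkene's double bond takes up a new partner: C1-C9 forms at the dimethyl-substituted end, N4-C6 forms at the methylene end, and C9-C6 drops to a single bond. N4-C1 breaks, which takes the nitrogen off the vinyl carbon. At the saddle point the reacting atoms C1, C9, C6 and N4 form a ring of four atoms. The product has a new quaternary carbon at C9, with no hydrogen on it, bearing two methyl groups, the vinyl carbon C1 and the methylene C6. C6 keeps its two hydrogens and now bears N4, the amine nitrogen with its two methyl groups.

The geometries come from B3LYP-D3(BJ)/def2-SVP; the barriers, electronic energies in the gas phase, count from the separated molecules. +2.7 kcal/mol: by so much this step's barrier moves from B3LYP-D3(BJ)/def2-SVP, 60.0 kcal/mol, to ωB97M-V/def2-TZVP, 62.7 kcal/mol. Among the 217 steps of its class computed alike the median move is +3.7 kcal/mol; between +2.1 kcal/mol and +5.5 kcal/mol lie eight of ten: this step lies inside that span. For a next step computed alike expect the barrier at ωB97M-V/def2-TZVP within 1.8 kcal/mol of its barrier at B3LYP-D3(BJ)/def2-SVP plus the class's median: the sum lay that near in eight of ten or more of the steps counted. Taken as it is, this step's barrier at B3LYP-D3(BJ)/def2-SVP misses the one at ωB97M-V/def2-TZVP by 2.7 kcal/mol; the sum with the median, 63.7 kcal/mol, is 1.0 kcal/mol off, within the allowance. This step belongs to the 217 steps counted.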